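`C/[C:4](N)=[C:3](/C)[CH:8](C)[OH:6]`

Student: If I swap the amino group on C4 for a hydroxy group, what happens to this hydroxyl shift?

Which numbers at the saddle point differ when only that one group is exchanged? Let us begin with the structures. The amino member is `C/[C:4](N)=[C:3](/C)[CH:8](C)[OH:6]>>C[C:4](N)([OH:6])/[C:3](C)=[CH:8]/C`, and the hydroxy member is `C/[C:4](O)=[C:3](/C)[CH:8](C)[OH:6]>>C[C:4](O)([OH:6])/[C:3](C)=[CH:8]/C`. In both reactants the hydroxyl oxygen O6 is bonded to C8, and C8 is bonded to C3, which is doubly bonded to C4. In both products O6 is bonded to C4. C4-O6 forms and C8-O6 breaks. C3-C4 drops to a single bond, and C8-C3 rises to a double bond. At the transition state the reacting atoms C4, C3, C8 and O6 form a ring of four atoms.

Where does the exchanged group sit? It stands directly on C4, the atom that receives the new bond to O6. Everything else in the two molecules is the same. What does the exchange do to the barrier? How far has each carbon-oxygen bond changed at the saddle point? What charge sits on the oxygen between its two carbons?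

A word on conventions: what follows is electronic energy at B3LYP-D3/TZVP in the gas phase wherever nothing else is named, with each barrier counted from the reactant as the data set optimised it on its own. The energies are the RGD1 data set's own, at B3LYP-D3/TZVP; the set assigned each saddle point to its reaction with a trained classifier and reports no path followed from any of them at a DFT level; bond orders and charges are ours, at B3LYP-D3(BJ)/def2-SVP on the data set's geometries. For the barrier, the calculation finds that going from the amino member to the hydroxy member raises the barrier in electronic energy at B3LYP-D3/TZVP in the gas phase (above the reactant as the data set optimised it on its own) by 3.5 kcal/mol, from 46.9 kcal/mol to 50.4 kcal/mol.

Now the two saddle points, side by side. For what comes next, the bond orders are of Wiberg's kind, in the IAO basis and the charges are IAO charges, at B3LYP-D3(BJ)/def2-SVP on the data set's geometries. The group stands on C4. The bond to ask about next is C4-O6. Here the share of its change in bond order that C4-O6 has made at the transition state of the hydroxy member, 28%, is larger than that at the transition state of the amino member, 22%. Then the bond at the other carbon, where the share of its change in bond order that C8-O6 has made at the transition state of the hydroxy member, 66%, is smaller than that at the transition state of the amino member, 74%. Within each member the two bonds can be set against each other: at the transition state of the amino member, C8-O6 is further along than C4-O6, and C8-O6 is further along than C4-O6 at the transition state of the hydroxy member. On the position of the saddle point between the two sides, the transition state is central in both members.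

Next the charges on the reacting atoms. For the carbon that bears the exchanged group, the charge on C4 at the transition state of the hydroxy member, 0.37 e, is more positive than that at the transition state of the amino member, 0.27 e. For the carbon that gives up the oxygen, the charge on C8 at the transition state of the amino member, 0.00 e, is more negative than that at the transition state of the hydroxy member, 0.03 e. For the oxygen itself, the charge on O6 at the transition state of the amino member, -0.88 e, is more negative than that at the transition state of the hydroxy member, -0.81 e.

The product sides also deserve a look, and the computed energies say that the reaction energy in electronic energy at B3LYP-D3/TZVP in the gas phase (between the molecules of the two sides, each as the data set optimised it on its own) for the amino member, -0.9 kcal/mol, is higher than that for the hydroxy member, -7.1 kcal/mol.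

Does the charge on O6 at the transition state go along with the barrier in this pair? In this pair the lower barrier in electronic energy at B3LYP-D3/TZVP in the gas phase goes with the more negative charge on O6 at the transition state.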